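Question: how far along its path does the saddle point of this step lie, and where does that place the step among the steps of its own class?

We start at the reactant end of the path, before any bond has started to change. The reaction as drawn is `Cc1ccc([N+:5]([CH-:7][CH:8]=[CH2:3])=[CH2:6])cc1>>Cc1ccc([N:5]2[CH:7]=[CH:8][CH2:3][CH2:6]2)cc1`. As drawn, from left to right, this step is a 1,5-electrocyclisation of a C-vinyl azomethine ylide.

The reacting atoms form an open chain of five, in the order C6, N5, C7, C8, C3. N5 carries the formal positive charge and is joined to C6 by a double bond. C7 carries the formal negative charge and is joined by single bonds to N5 and to C8. C8 is joined to C3 by a double bond. The chain therefore ends in two methylene groups, C6 on the nitrogen and C3 at the vinyl end.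

C6 and C3 each bear two hydrogens and no other group, and C7 and C8 each bear one hydrogen and no other group. The one substituent on the chain stands on N5: a benzene ring with a methyl group para to the nitrogen. This aryl group sits on the atom between C6 and C7, and it is bonded to N5 on both sides of the reaction. Neither of the two carbons that must bond to each other carries a substituent.

The product is a neutral five-membered ring made of N5, C7, C8, C3 and C6, with the same aryl group on N5. Both formal charges are gone.

To get there, the two ends of the chain meet. C6-C3 forms, the one new bond of the step, and it closes the ring. N5-C6 drops to a single bond. C8-C3 drops to a single bond. C7-C8 rises to a double bond. No hydrogen moves from one atom to another, and no atom leaves the molecule. The chain held two drawn double bonds, and the ring holds one, C7-C8, which stands next to N5. C3 and C6 end as two methylene groups joined to each other, with C6 on the nitrogen.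

Counted from the minimum at the reactant end of the path, the energies are electronic, at B3LYP-D3(BJ)/def2-SVP in the gas phase; how far a bond has come is measured by the share made of its change in Wiberg bond order from end to end of the path. The step has a barrier of 9.1 kcal/mol and a reaction energy of -41.8 kcal/mol. At the saddle point C6-C3 measures 2.48 Å (bond order 0.44). The forming bond has come 31% of its way at the saddle point; the 95 steps of its class computed alike show a median of 31%, eight of ten between 30% and 33%: this step lies at that median. These steps split at their median reaction energy, -40.9 kcal/mol: the more downhill half has its saddle points at a median of 31%, the other half at 32%: within a point of each other: in this class the two halves do not part; this step is of the more downhill half. Three classes, computed alike and ordered by their median reaction energies, each with that median and, behind it, the median of how far the bonds have come at its saddle points: this step's own class, 95 steps: -40.9 kcal/mol, 31%; 165 steps of the kind a [3,3]-sigmatropic rearrangement of an allylic cyanate or thiocyanate to an isocyanate or isothiocyanate: -29.7 kcal/mol, 38%; 135 steps of the kind a 1,3-borotropic shift of an allylboron compound: +4.5 kcal/mol, 54%. A next step of this step's class has 2 points to allow for around the class's median: eight of ten or more of its steps keep within that.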